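`FC(F)(F)[C:7]#[N+:1][S-:4].C[CH:6]=[O:8]`

Swap the hydrogen on C7 for a trifluoromethyl group: what happens to the barrier, and which distance at the transition state moves with it?

Start from the drawing. The trifluoromethyl member runs `FC(F)(F)[C:7]#[N+:1][S-:4].C[CH:6]=[O:8]>>C[C@@H:6]1[S:4][N:1]=[C:7](C(F)(F)F)[O:8]1`, and the hydrogen member runs `[CH:7]#[N+:1][S-:4].C[CH:6]=[O:8]>>C[C@@H:6]1[S:4][N:1]=[CH:7][O:8]1`. In both, the chain C7, N1, S4 has a triple bond between C7 and N1, a formal plus charge on N1 and a formal minus charge on S4. The other reactant, `C[CH:6]=[O:8]`, is the same in both and brings C6 and O8. Two bonds form: C7-O8 at one end of the chain and S4-C6 at the other. O8-C6 drops to a single bond, and C7-N1 goes from triple to double as drawn. The product `C[C@H]1OC(C(F)(F)F)=NS1` has a five-membered ring, and `C[C@H]1OC=NS1` has the same ring.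

The one change sits directly on a reacting atom: C7 carries the varied group and takes on the new bond C7-O8. S4-C6 lies at the other end, with N1 between C7 and S4. Open points for these notes: does the barrier move at all, and which way? Does the group reach C7-O8, the bond on its own atom? Does it reach S4-C6, across the chain? Where does the step end in each case?

Convention for everything below: barriers are counted from the separated molecules; unless something else is named they are given in electronic energy, in the gas phase, at ωB97M-V/def2-TZVP//B3LYP-D3(BJ)/def2-SVP. In the calculation, going from the hydrogen member to the trifluoromethyl member lowers the barrier in electronic energy above the separated molecules at ωB97M-V/def2-TZVP//B3LYP-D3(BJ)/def2-SVP in the gas phase by 2.2 kcal/mol, from 6.2 kcal/mol to 4.0 kcal/mol.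

Now the two transition states, and for anything on bond progress, the bond orders are of Wiberg's kind, in the IAO basis, at B3LYP-D3(BJ)/def2-SVP. C7-O8 is the bond to look at from the start, standing on the atom that bears the group. The optimised structures have 1.95 Å for C7-O8 and 2.64 Å for S4-C6 at the transition state of the hydrogen member, and next to that 1.94 Å for C7-O8 and 2.70 Å for S4-C6 at the transition state of the trifluoromethyl member. Side by side, the two members are about the same in the C7-O8 distance, the share of its change in bond order that C7-O8 has made and the share of its change in bond order that S4-C6 has made, all at the transition state. Then the bond at the other end of the chain: S4-C6 at the transition state of the hydrogen member, 2.64 Å, is shorter than that bond at the transition state of the trifluoromethyl member, 2.70 Å.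

How do the two new bonds stand against each other in the trifluoromethyl member? At the transition state of the trifluoromethyl member, S4-C6 and C7-O8 are about equally far along. And where on the path do these structures lie? The transition state is early in both members.

Past the saddle point both rings are closed, and as computed, the reaction energy in electronic energy between the separate, relaxed molecules of the two sides at ωB97M-V/def2-TZVP//B3LYP-D3(BJ)/def2-SVP in the gas phase for the trifluoromethyl member, -48.4 kcal/mol, is lower than that for the hydrogen member, -42.4 kcal/mol. For a second view of the two barriers, the barrier in electronic energy above the separated molecules at B3LYP-D3(BJ)/def2-SVP in the gas phase for the hydrogen member, 3.8 kcal/mol, is higher than that for the trifluoromethyl member, 2.0 kcal/mol.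

Does the S4-C6 distance at the transition state go along with the barrier here?

In this pair the lower barrier in electronic energy above the separated molecules at ωB97M-V/def2-TZVP//B3LYP-D3(BJ)/def2-SVP in the gas phase goes with the longer S4-C6 distance at the transition state.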